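`C[C:9](=[CH2:2])[CH2:4][S@@:8](C)=[O:1]`

C2-O1 has to be made and C4-S8 has to be broken in the reaction `C[C:9](=[CH2:2])[CH2:4][S@@:8](C)=[O:1]>>C[C:9]([CH2:2][O:1][S:8]C)=[CH2:4]`. The step drawn here, read from left to right, is a [2,3]-sigmatropic rearrangement of an allylic sulfoxide or selenoxide (the Mislow-Evans type). The reactant, `[CH2:2]=[C:9](C)[CH2:4][S@@:8](C)=[O:1]`, has a stereocentre at sulfur. S8 bears a methyl group, the oxygen O1 and the methylene carbon C4, and its configuration is defined in the drawing. O1 is a terminal oxygen, bonded to S8 alone and drawn with a double bond to it. C4 links S8 to C9, the inner carbon of the allyl unit. C9 bears a methyl group, a single bond to C4 and a double bond to the terminal methylene carbon C2. C2 carries two hydrogens and has C9 as its one heavy neighbour. The atoms O1, S8, C4, C9 and C2 make up an open chain in the reactant, with O1 and C2 at its two ends, so the new bond joins the ends of that chain. At the saddle point these reacting atoms form a ring of five atoms. C2-O1 forms as a new bond, and C4-S8 breaks. In the same step, C9-C4 rises to a double bond, C2-C9 drops to a single bond, and S8-O1 drops to a single bond. The product, `[CH2:4]=[C:9](C)[CH2:2][O:1][S:8]C`, is a sulfenate ester. Its new link runs from C2 through O1 to S8, which now bears O1 and its methyl group, and C4 is now the terminal methylene carbon of the alkene at C9. Both barriers are electronic energies in the gas phase, counted from the reactant at its lowest located minimum, on geometries from B3LYP-D3(BJ)/def2-SVP. +7.1 kcal/mol: by so much this step's barrier moves from B3LYP-D3(BJ)/def2-SVP, 15.2 kcal/mol, to B3LYP-D3(BJ)/def2-TZVP, 22.3 kcal/mol. Eight of ten of the 63 steps of its class computed alike show a move between +2.4 kcal/mol and +6.9 kcal/mol, with a median of +5.6 kcal/mol: this step lies over the upper end of that span. A next step of this class computed alike: its barrier at B3LYP-D3(BJ)/def2-SVP plus the class's median, give or take 3.2 kcal/mol, is what to expect at B3LYP-D3(BJ)/def2-TZVP: it held in eight of ten or more of these steps. This step's own sum, 20.8 kcal/mol, misses its barrier at B3LYP-D3(BJ)/def2-TZVP by 1.5 kcal/mol: within the allowance; the allowance is the longer of the span's two sides, so a step beyond the span's nearer end can still lie within the allowance; with nothing added the two barriers lie 7.1 kcal/mol apart; this step is itself among the 63 steps counted.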